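`CS[C:8](=[S:6])[O:1][C:7](C)(C)[CH2:4]CC#N`

On sight of the structures, the eye goes to the thiocarbonyl sulfur S6 and the hydrogen H4 of the drawn reaction, `CS[C:8](=[S:6])[O:1][C:7](C)(C)[CH2:4]CC#N>>CS[C:8]([SH:6])=[O:1].C[C:7](C)=[CH:4]CC#N`. As drawn, from left to right, this step is a Chugaev elimination. On the left stands one molecule, in which O1 links C7 to C8. C8 also carries the methylthio group and the double bond to S6. C7 carries two methyl groups besides C4, and C4 carries H4 and a methylene group that ends in the cyano group. On the right stand two molecules, one with a hydrogen on sulfur and one with an alkene between C4 and C7. As drawn, H4-S6 forms while H4-C4 and C7-O1 break. On the way to the products, C4-C7 rises to a double bond, O1-C8 rises to a double bond and C8-S6 drops to a single bond.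

The forecaster reasoned that carbocation character developing on the tertiary carbon C7 would weaken C7-O1. It reasoned that the trisubstituted alkene of the product side would stabilise the transition state. The forecaster thought that the cyano group would make H4 slightly more acidic, with a small effect on the transfer to sulfur. A tertiary substrate should eliminate more readily than a primary one, and the forecaster concluded that the barrier should lie somewhat below the generic value. The forecaster expected C7-O1 to be substantially elongated at the transition state, because the tertiary carbon should support the loss of charge early. It expected H4-S6 to be partly formed, with the length of sulfur-hydrogen bonds in mind and the transfer to a soft sulfur lagging. The forecaster argued that the stretched carbon-oxygen bond and the advancing hydrogen transfer should go with an exergonic fragmentation, and it concluded that the transition state would be central.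

The calculation locates a saddle point with a single imaginary frequency of 283i cm-1, and the path has a single stage. In the optimised structure the reacting atoms S6, C8, O1, C7, C4 and H4 form a ring of six atoms. The bond to the leaving oxygen starts with C7-O1 at 1.48 Å at the reactant end of the path. The saddle point has C7-O1 at 2.20 Å at the transition state. The forecast of 2.05 Å for C7-O1 was 0.15 Å too short, which counts as a hit. The transfer to sulfur finishes with H4-S6 at 1.36 Å at the product end of the path. The saddle point itself has H4-S6 at 1.89 Å at the transition state. The forecast of 1.62 Å for H4-S6 was 0.27 Å too short. The hydrogen's old partner starts with H4-C4 at 1.10 Å at the reactant end of the path and then stands with H4-C4 at 1.20 Å at the transition state.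

The next question is how far each bond has come. By bond order is meant the Wiberg bond order in the IAO basis, by charge the IAO charge, at B3LYP-D3(BJ)/def2-SVP. The bonds that form or break carry a C7-O1 bond order of 0.22 at the transition state, an H4-S6 bond order of 0.26 and an H4-C4 bond order of 0.64. The bond order of C7-O1 at the transition state, 0.22, is smaller than that of H4-C4, 0.64. The bonds of the ring that change their order carry a C4-C7 bond order of 1.23 at the transition state, an O1-C8 bond order of 1.54 and a C8-S6 bond order of 1.29. As a share of the whole change, C7-O1 stands at 74% of its change in bond order, while H4-S6 stands at 27% of its change in bond order. Likewise, H4-C4 stands at 32% of its change in bond order, and on average the three forming and breaking bonds stand at 44% of their change in bond order. The blind forecast that the transition state would be central holds: this is a central transition state. At the transition state, C7-O1 is further along than H4-S6, and at the transition state, H4-C4 is less advanced than C7-O1. Along the path H4-S6 lags behind C7-O1, along the path H4-C4 lags behind C7-O1, and along the path H4-C4 and H4-S6 change together. The motion across the saddle point is shared out as well: H4-S6 makes up 47% of the stretching of the three forming and breaking bonds in the imaginary mode, C7-O1 makes up 38% of the stretching of the three forming and breaking bonds in the imaginary mode, and H4-C4 makes up 15% of the stretching of the three forming and breaking bonds in the imaginary mode.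

The ring oxygen O1 moves from a charge of -0.31 e on O1 at the reactant end of the path to a charge of -0.47 e on O1 at the transition state. The sulfur S6 moves from a charge of -0.21 e on S6 at the reactant end of the path to a charge of -0.24 e on S6 at the transition state.

What remains is the energy of the two sides and the height of the pass between them. Unless something else is named, an energy here is a free energy (harmonic, 1 M) at ωB97M-V/def2-TZVP on geometries from B3LYP-D3(BJ)/def2-SVP in the gas phase and a barrier is counted from the reactant at its lowest located minimum. For the overall step, the calculation gives a reaction energy of -6.4 kcal/mol in free energy (harmonic, 1 M) between the separate, relaxed molecules of the two sides at ωB97M-V/def2-TZVP//B3LYP-D3(BJ)/def2-SVP in the gas phase. With the saddle point and the minima on both sides kept as optimised at B3LYP-D3(BJ)/def2-SVP, the barrier in free energy (harmonic, 1 M) above the reactant at its lowest located minimum in the gas phase comes to 21.8 kcal/mol at B3LYP-D3(BJ)/def2-SVP, 28.2 kcal/mol at M06-2X/6-311+G(d,p), 31.7 kcal/mol at M06-2X/6-31G(d), 29.2 kcal/mol at M06-2X/def2-TZVP and 27.0 kcal/mol at ωB97M-V/def2-TZVP. The blind forecast of 31.0 kcal/mol for the barrier in free energy (harmonic, 1 M) above the reactant at its lowest located minimum at ωB97M-V/def2-TZVP//B3LYP-D3(BJ)/def2-SVP in the gas phase was 4.0 kcal/mol too high.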